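Look at the reactant as drawn, `COC(=O)[C@@]1(F)C[C@H:1]2[C:3](=O)[O:5][C@@H:9]1[CH:4]=[CH:2]2`, and note what sits on the reacting atoms. C9 carries the ring oxygen O5 and stands next to the ring carbon that bears the fluorine and the methyl ester group. C1 carries the carbonyl carbon C3 and stands next to a methylene group. C2 and C4 share the one ring double bond, with C4 joined to C9 and C2 joined to C1. What does the step do to all this? The reaction as drawn is `COC(=O)[C@@]1(F)C[C@H:1]2[C:3](=O)[O:5][C@@H:9]1[CH:4]=[CH:2]2>>O=[C:3]=[O:5].COC(=O)[C@@]1(F)C[CH:1]=[CH:2][CH:4]=[CH:9]1`. The step drawn here, read from left to right, is a retro-Diels-Alder loss of carbon dioxide from the bicyclic adduct of a 2-pyrone and an alkene. You can read the changes straight off the drawing: two bonds break, C1-C3 and C9-O5. C2-C4 drops to a single bond, C1-C2 and C4-C9 each rise to a double bond, and O5-C3 rises to a double bond in the departing carbon dioxide.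

What could one expect from the structures alone? The forecaster reasoned that C9-O5 was the weaker of the two bonds and expected C1-C3 to lag behind it. It argued that an open zwitterionic form would be poorly stabilised, and it expected one stage with no intermediate. It reasoned that forming a conjugated diene and a very stable small molecule should give a strong driving force, and it judged that the transition state would be early. The forecaster guessed a barrier height for thermal loss of carbon dioxide from such a bridged ring.

Now to the calculation. Here the level is B3LYP-D3(BJ)/def2-SVP in the gas phase, energies are told in electronic energy and a barrier is measured from the minimum at the reactant end of the path, save where something else is named. Bond orders are Wiberg bond orders in the IAO basis.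

Look at C1-C3 and C9-O5: once 3% of the stretch of the path in which the bonds change lies behind, the electronic energy at B3LYP-D3(BJ)/def2-SVP in the gas phase has come to 9.5 kcal/mol above the minimum at the reactant end of the path; C1-C3 measures 1.53 Å (bond order 0.92), C9-O5 measures 1.62 Å (0.81). How many stages does the path have? The blind forecast that the path would run in one stage holds: the path runs in one stage. Where does the transition state lie? The transition state lies at 51% of the stretch of the path in which the bonds change. The blind forecast that the transition state would be early does not hold: judged by how far the bond changes have come at the transition state, 53% on average (under 40% early, over 60% late), the transition state is central; the per cent of the stretch says where it lies on the way, which is another measure. And do C1-C3 and C9-O5 change together or one after the other? The blind forecast that C9-O5 would change before C1-C3 along the path holds: along the path C1-C3 lags behind C9-O5. You can put a place on each bond: C9-O5 is half changed at 38% of the stretch of the path in which the bonds change, and C1-C3 is half changed at 59% of that stretch.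

How high is the barrier? The calculation gives a 38.7 kcal/mol barrier at ωB97M-V/def2-TZVP//B3LYP-D3(BJ)/def2-SVP in the gas phase, in electronic energy, above the minimum at the reactant end of the path. Next to that stands a 31.9 kcal/mol barrier at B3LYP-D3(BJ)/def2-SVP in the gas phase, in electronic energy, above the minimum at the reactant end of the path. The blind forecast of 35.0 kcal/mol for the barrier in electronic energy above the minimum at the reactant end of the path at B3LYP-D3(BJ)/def2-SVP in the gas phase turned out 3.1 kcal/mol too high.

Now look again at C1-C3 and C9-O5: once 99% of the stretch of the path in which the bonds change lies behind, the electronic energy at B3LYP-D3(BJ)/def2-SVP in the gas phase has come to 9.7 kcal/mol above the minimum at the reactant end of the path; C1-C3 measures 2.39 Å (bond order 0.08), C9-O5 measures 2.48 Å (0.02). The point at 99% of that stretch is not the path's end: its energy stands 20.4 kcal/mol above the minimum at the product end of the path. The step as drawn has a -10.7 kcal/mol reaction energy at B3LYP-D3(BJ)/def2-SVP in the gas phase, in electronic energy, between the minima at the two ends of the path.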